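Start with the drawing. I have two molecules, and I write them down in one line: `c1ccc([N-:2][N+:8]#[CH:6])cc1.FC(F)(F)[C:1]#[N:3]>>FC(F)(F)[c:1]1[n:2](-c2ccccc2)[n:8][cH:6][n:3]1`. I take the left one. N2 carries the phenyl ring and a formal negative charge. Its neighbour N8 carries a formal positive charge. Beyond N8 sits C6, with one hydrogen on it, joined to N8 by a triple bond. Now the right one. C1 carries the trifluoromethyl group, and its other neighbour is N3, at the end of a triple bond.

Next, the product side. C1 keeps the trifluoromethyl group and N2 keeps the phenyl ring. C6 keeps its hydrogen. That lets me pair the ends. C6 meets N3, and N2 meets C1. I commit to that pairing. Two bonds must form, C6-N3 and N2-C1. N8 stays between N2 and C6, so a ring closes through C1, N2, N8, C6 and N3. Every atom on the left is still there on the right.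

The step drawn here, read from left to right, is a 1,3-dipolar cycloaddition of a nitrile imine to a nitrile.

The bonds to watch are C6-N3 and N2-C1. I need numbers for them, and I fix the terms. The level is B3LYP-D3(BJ)/def2-SVP in the gas phase and the energies are given in electronic energy, unless something else is named; a barrier is counted from the complex of the two partners. The bond orders are of Wiberg's kind, in the IAO basis and the charges are IAO charges.

I keep my eye on the two forming bonds as I walk along the path. Take C6-N3 and N2-C1: 25% into the stretch of the path in which the bonds change, the electronic energy at B3LYP-D3(BJ)/def2-SVP in the gas phase stands at 7.6 kcal/mol above the complex of the two partners; C6-N3 is 2.24 Å long (bond order 0.21), N2-C1 is 2.27 Å long (0.20).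

Where does the transition state lie? The transition state lies at 28% of the stretch of the path in which the bonds change.

How high is that point? The climb to it comes out as a 7.7 kcal/mol barrier in electronic energy above the complex of the two partners at B3LYP-D3(BJ)/def2-SVP in the gas phase. Beside it stands a 9.4 kcal/mol barrier in electronic energy above the complex of the two partners at ωB97M-V/def2-TZVP//B3LYP-D3(BJ)/def2-SVP in the gas phase.

How far have the two forming bonds come at that point? The two forming bonds have made 17% of their change in bond order at the transition state, on average: by that measure (under 40% early, over 60% late) it is early; where it lies on the way, in per cent of the stretch, is another measure.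

Along the path the bonds change in one stage.

I go on along the path and look again at C6-N3 and N2-C1: 51% into the stretch of the path in which the bonds change, the electronic energy at B3LYP-D3(BJ)/def2-SVP in the gas phase stands at 1.0 kcal/mol below the complex of the two partners; C6-N3 is 1.85 Å long (bond order 0.62), N2-C1 is 2.04 Å long (0.47).

At 51% of that stretch the path is not yet at its end: the energy there lies 78.7 kcal/mol above the minimum at the product end of the path. For the whole step the calculation gives a -79.7 kcal/mol reaction energy in electronic energy between the minima at the two ends of the path at B3LYP-D3(BJ)/def2-SVP in the gas phase.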